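You asked which bonds form and break, and the step itself holds the answer: `[CoH:4]<-1(<-[P:1](c2ccccc2)(C)C)(<-[C-]#[O+])(<-[CH2:2]=[CH:3]1c1c(c(=O)n(nc1C1CCCC1)C)N)<-[C-]#[O+]>>[Co:4]([CH2:2][CH2:3]c1c(C2CCCC2)nn(c(c1N)=O)C)(<-[C-]#[O+])(<-[C-]#[O+])<-[P:1](c1ccccc1)(C)C`. C3-H4 forms while Co4-H4 and Co4-C3 turn into an agostic contact. The step is a hydride shift from cobalt to the inner carbon of a bound alkene. Now look at what sits on the metal. In the starting complex Co4 carries dimethylphenylphosphine and two carbon monoxide ligands, and it also carries H4 and the alkene through C2 and C3. The alkene carbon C3 bears a pyridazinone ring with an amino group, a methyl group on nitrogen and a cyclopentyl group. H4 and C3 are the atoms to follow, while C2 stays on cobalt throughout the drawing. Both geometries and energies rest on OrbMol v2, a neural network potential; OrbMol v2 approximates ωB97M-V/def2-TZVPD, and a small network trained at this level on like steps corrected energies and geometries alike.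

The drawing leaves several things open, and each one can be put as a question. Must the alkene turn before H4 can leave? At the start the alkene is already lined up with the bond from Co4 to H4. Where does the phosphine stand as the step runs? At the start P1 stands opposite H4 on Co4, and at the end it stands beside H4. Does H4 lose touch with cobalt once it reaches carbon? The drawing leaves it out, but at the end H4 and C3 are still held by Co4, an agostic contact. Which spin state does the complex take? All three points were computed with paired spins, as a singlet.

Now follow the shape through the three points, taking the hydrogen first. Co4-H4 stands at 1.49 Å at the saddle point, against 1.47 Å at the start and 1.75 Å at the end. C3-H4 passes from 1.65 Å at the transition state to 1.16 Å at the end. Then read the metal and the carbons around it. At the start Co4-C3 is 2.20 Å, at the saddle point 2.14 Å, at the end 2.22 Å. C3-C2 runs from 1.38 Å at the start to 1.41 Å in the transition state and to 1.51 Å at the end, and at the transition state Co4-C2 is 2.06 Å, at the end 1.95 Å. At the saddle point Co4-P1 comes to 2.16 Å; it is 2.18 Å at the start and 2.21 Å at the end. Two angles complete the picture of the moving hydrogen. At the saddle point the angle C2-Co4-H4 comes to 89°, and at the saddle point the angle Co4-H4-C3 comes to 86°.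

That leaves the energies. The scale is gas-phase electronic energy, from the starting form. The forward step takes a climb of 2.9 kcal/mol to the saddle point. One initial conformer underlies the barrier. The second minimum sits 6.4 kcal/mol below the first, and the end form must pay 9.3 kcal/mol for the reverse step. One barrier of the step, forward or back, lies near the error of the method. Electronic energies include no zero-point energy, and a hydrogen moves in this step. Take these last points along when you read the next step. Forms with the ligands rearranged were not computed. This is one step of the cycle, from a complex treated as formed. No other reactive group of the molecule was tried.

The drawing fixed which carbon ends on cobalt, and the calculation did not choose it.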